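`CO/[C:9]([CH3:3])=[CH:6]/[C:5](C)=[O:1]>>CO[C:9](=[CH2:3])/[CH:6]=[C:5](/C)[OH:1]`

`CC/[C:9]([CH3:3])=[CH:6]/[C:5](C)=[O:1]>>CC[C:9](=[CH2:3])/[CH:6]=[C:5](/C)[OH:1]`

One class holds both reactions shown: taken from left to right as drawn, either one is a [1,5] sigmatropic shift of hydrogen from a methyl group, cis to the carbonyl group, to the oxygen of an enone or enal, giving a dienol.

One group is swapped between the two structures: the methoxy member carries a methoxy group on C9, and the ethyl member carries an ethyl group on that same carbon. On the left-hand side each member is an enone: C9 bears the methyl carbon C3 and is double-bonded to C6, and C6 is joined to the carbonyl carbon C5, whose oxygen is O1. On the right-hand side each member is a dienol with its hydroxyl group on C5. Both reactions make the same changes. The H3-O1 bond forms and the H3-C3 bond breaks. C3-C9 rises to a double bond, C9-C6 drops to a single bond, C6-C5 rises to a double bond and C5-O1 drops to a single bond. The swapped group sits on C9 on both sides, directly on an atom whose bonds change.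

Lower means further towards the negative; at 1.0 kcal/mol or less apart, two reaction energies are too close to call; structures are not part of the comparison: reactants and products are those of B3LYP-D3(BJ)/def2-SVP, and so are the harmonic frequencies; what is compared throughout is the reaction energy at B3LYP-D3(BJ)/def2-SVP in the gas phase; a reaction energy is, for both members, the difference between the reactant and the product, each at its lowest located minimum, left-hand side subtracted from right-hand side; the conditions behind a free energy are an ideal gas at 1 atm for each molecule, and 298.15 K.

For the reaction energy in electronic energy the calculation returns 9.4 kcal/mol for the methoxy member and 11.8 kcal/mol for the ethyl member; the methoxy member's reaction energy is the lower of the two, by 2.4 kcal/mol.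

Taken in free energy, the reaction energy is 11.1 kcal/mol in the methoxy member's case and 13.0 kcal/mol in the ethyl member's: a difference of 1.9 kcal/mol, and the methoxy member lies lower.

The difference, the ethyl member's reaction energy less the methoxy member's, is what a formal exchange would cost or give: the ethyl member's reaction forwards together with the methoxy member's backwards.

On going from electronic energy to free energy the reaction energy of the methoxy member shifts by +1.7 kcal/mol, the one of the ethyl member by +1.2 kcal/mol; that takes the difference from +2.4 kcal/mol to +1.9 kcal/mol: a change of 0.5 kcal/mol.

Within the class (75 counted pairs from 67 reactions), 0.3 kcal/mol is the median size of a difference's change, 1.5 kcal/mol that of a reaction energy's shift; in eight pairs out of ten the change is 0.5 kcal/mol or less; for the 44 pairs that can be ranked in electronic energy, the ranking in free energy is the same in 39, reversed in none and too close to call in 5; this pair is part of that count.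

If the pair is a new one of this class, take the difference as it stands in electronic energy and use that value in free energy: eight pairs out of ten stay within 0.5 kcal/mol; the lower member stays the lower in 39 of 44 pairs that can be ranked; one reaction energy alone shifts by 1.5 kcal/mol in the median, at least double the 0.3 kcal/mol of a difference; agreement between the two settings is counted; the accuracy of the harmonic treatment is a separate matter.

Carried over unchanged, this pair's difference would be off by 0.5 kcal/mol, within the 0.5 kcal/mol allowed; and the methoxy member keeps the lower reaction energy from electronic energy to free energy.

How often such an estimate holds was counted on some computed cases of the class; for further cases it may hold less often.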